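`CC(C)(C)O[C:6]1=[C:9](C#N)[C:2](=[O:10])[C:7](=[O:5])[O:4]1`

How does this ring lose its carbon monoxide, and how high is the climb?

Let's begin with the bonds. Two bonds have to break, O4-C7 and C7-C2, and no pair of atoms that was apart has to be joined. Here is the step as drawn: `CC(C)(C)O[C:6]1=[C:9](C#N)[C:2](=[O:10])[C:7](=[O:5])[O:4]1>>CC(C)(C)O[C:6]([C:9](C#N)=[C:2]=[O:10])=[O:4].[C-:7]#[O+:5]`.

The step drawn here, read from left to right, is a loss of carbon monoxide from a furan-2,3-dione to an alpha-oxoketene.

Now read the left side slowly, atom by atom. The ring of the reactant has five members. O4 is joined to C6 and to C7. C6 carries the tert-butoxy group and a double bond to C9. C9 carries the cyano group and is joined to C2. C2 holds O10 as a carbonyl oxygen, and C7 holds O5 in the same way. C7 is tied into the ring by exactly the two bonds named above, so breaking both sets it free with O5 as carbon monoxide.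

Then look at the right side, where the atoms that stay behind form an open chain. There O4-C6 rises to a double bond, C9-C6 drops to a single bond and C2-C9 rises to a double bond, while in the carbon monoxide C7-O5 rises to a triple bond. C2 and O10 now stand at the end of the chain as the ketene, and the tert-butoxy and cyano groups remain on C6 and C9.

You can now ask about the two breaking bonds. Bond orders are Wiberg bond orders in the IAO basis. Do O4-C7 and C7-C2 go at the same moment, or one after the other? Along the path O4-C7 changes before C7-C2. Each bond has its own mark on the path: O4-C7 is half changed at 22% of the stretch of the path in which the bonds change, and C7-C2 is half changed at 46% of that stretch.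

For the energies, one convention applies: here the level is B3LYP-D3(BJ)/def2-SVP in the gas phase, energies are told in electronic energy and a barrier is measured from the minimum at the reactant end of the path, save where something else is named. Now look at O4-C7 and C7-C2 once more: at 50% of the stretch of the path in which the bonds change, the electronic energy at B3LYP-D3(BJ)/def2-SVP in the gas phase is 20.2 kcal/mol above the minimum at the reactant end of the path, with O4-C7 at 2.14 Å (bond order 0.20), C7-C2 at 2.05 Å (0.37).

Where does the transition state lie on the way? The transition state comes at 51% of the stretch of the path in which the bonds change. Judged by how far the bond changes have come at the transition state, 69% on average (under 40% early, over 60% late), the transition state is late; the per cent of the stretch says where it lies on the way, which is another measure. Which of the two bonds has come further there? At the transition state, C7-C2 is less advanced than O4-C7.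

How high is the climb to it? The calculation gives a barrier of 20.2 kcal/mol in electronic energy above the minimum at the reactant end of the path at B3LYP-D3(BJ)/def2-SVP in the gas phase. Right beside it stands a barrier of 18.7 kcal/mol in electronic energy above the minimum at the reactant end of the path at ωB97M-V/def2-TZVP//B3LYP-D3(BJ)/def2-SVP in the gas phase.

Now stay with O4-C7 and C7-C2 along the path: at 74% of the stretch of the path in which the bonds change, the electronic energy at B3LYP-D3(BJ)/def2-SVP in the gas phase is 18.9 kcal/mol above the minimum at the reactant end of the path, with O4-C7 at 2.34 Å (bond order 0.10), C7-C2 at 2.39 Å (0.15). The path goes on beyond the point at 74% of that stretch: the energy there is still 7.4 kcal/mol above the minimum at the product end of the path. The step has a reaction energy that comes to 11.5 kcal/mol in electronic energy between the minima at the two ends of the path at B3LYP-D3(BJ)/def2-SVP in the gas phase. With the geometries unchanged, a better level, ωB97M-V/def2-TZVP, gives this step a reaction energy of +4.2 kcal/mol.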